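I start with what is drawn. The hydrogen member is `[CH2:1]=[CH:2][CH:6]=[CH2:5].c1cc(C[CH:4]=[O:3])ccn1>>c1cc(C[C@@H:4]2[CH2:1][CH:2]=[CH:6][CH2:5][O:3]2)ccn1`. The fluoro member starts from the diene `[CH2:1]=[CH:2]/[CH:6]=[CH:5]/F` and the same aldehyde, `[O:3]=[CH:4]Cc1ccncc1`. C5 carries a hydrogen in the one and a fluorine in the other. That is the one change. It sits directly on a reacting atom: C5 is a diene end, and C5-O3 forms there. At the other diene end, C1-C4 forms. So two bonds form, and the product ring has six atoms. C2-C6 rises to a double bond. C1-C2, C6-C5 and C4-O3 each drop to a single bond.

What should fluorine do on C5? I set down what a forecaster expected from the structures alone. The forecaster reasoned that the diene should act as the nucleophile at C1 and that positive character would gather on C5. It thought fluorine would withdraw electron density inductively and slow such a diene. The forecaster reasoned that a fluorine lone pair could donate into that partly empty carbon. It argued that fluorine would prefer a pyramidal carbon. The forecaster expected the geminal pairing of oxygen and fluorine to begin stabilizing the transition state. It concluded that the fluoro member would have the lower barrier, and it guessed a figure for the gap.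

The level is ωB97M-V/def2-TZVP//B3LYP-D3(BJ)/def2-SVP in the gas phase, the energies are given in electronic energy and a barrier is counted from the separated molecules, unless something else is named. The blind forecast that the fluoro member would have the lower barrier holds: the barrier in electronic energy above the separated molecules at ωB97M-V/def2-TZVP//B3LYP-D3(BJ)/def2-SVP in the gas phase for the fluoro member, 20.5 kcal/mol, is lower than that for the hydrogen member, 24.4 kcal/mol. Now the size of the gap: the blind forecast of 1.5 kcal/mol for the gap by which the fluoro member would lie below the other, both barriers taken in electronic energy above the separated molecules at ωB97M-V/def2-TZVP//B3LYP-D3(BJ)/def2-SVP in the gas phase, came out 2.4 kcal/mol too small. Going from the hydrogen on C5 to the fluorine, the barrier in electronic energy above the separated molecules at ωB97M-V/def2-TZVP//B3LYP-D3(BJ)/def2-SVP in the gas phase of the fluoro member lies 3.9 kcal/mol below that of the hydrogen member.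

Now the two transition states. I ask about C5-O3, the bond at the changed carbon, and then about its partner C1-C4. The bond orders are of Wiberg's kind, in the IAO basis and the charges are IAO charges, at B3LYP-D3(BJ)/def2-SVP. The two members are about the same in the C1-C4 distance, the C5-O3 distance, the charge on C1, the charge on C4 and the charge on O3, all at the transition state. I stay with the fluoro member for a moment. At the transition state of the fluoro member, C1-C4 is further along than C5-O3. Where does each saddle point sit on the path? The transition state of the hydrogen member is central, and the transition state of the fluoro member is early. For the atom that bears the change, the charge on C5 at the transition state of the hydrogen member, -0.12 e, is more negative than that at the transition state of the fluoro member, 0.30 e.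

Now the end of the step. The reaction energy in electronic energy between the separate, relaxed molecules of the two sides at ωB97M-V/def2-TZVP//B3LYP-D3(BJ)/def2-SVP in the gas phase for the hydrogen member, -29.0 kcal/mol, is higher than that for the fluoro member, -38.2 kcal/mol. One pair of barriers remains. The barrier in electronic energy above the separated molecules at B3LYP-D3(BJ)/def2-SVP in the gas phase for the hydrogen member, 18.5 kcal/mol, is higher than that for the fluoro member, 14.8 kcal/mol.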